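The forecaster could see the two reacting molecules, the bonds that change, the level of theory, the medium and what was asked. It saw no number of the calculation. Partner A is `[H]/N=C/[N:1](N)[OH:2]`, which bears N1, O2 and H2, and partner B is `[CH:4]#[CH:5]`, which bears C4 and C5. In partner A, N1 is joined to three atoms: a carbon that bears a double bond to nitrogen, the nitrogen of an amino group, and O2, which carries H2. In partner B, C4 and C5 are joined by a triple bond, and each bears one hydrogen. Two bonds form, N1-C5 and H2-C4, and O2-H2 breaks. In the drawn product, N1 carries a formal positive charge, O2 carries a formal negative charge, and a double bond links C4 and C5.

The forecaster pictured a concerted addition across the triple bond. It reasoned that the triple bond would have to bend and lose one pi bond. The forecaster argued that acetylene carried no activating group, so the attack on C5 should go unassisted. It thought that the zwitterionic product would have no solvent to stabilize its separated charge. The forecaster judged that the groups on N1 should make it a reasonable nucleophile toward the plain alkyne. It expected the lone pair on O2 to help H2 leave as the oxygen picked up negative charge. From these costs and aids the forecaster inferred one figure for the barrier above the complex. The hydrogen transfer was expected to be partly advanced at the transition state. The forecaster reasoned that the carbon end should be the less willing acceptor of H2. It guessed one length for O2-H2 and one for H2-C4. The forecaster assumed that N1-C5 would be partly formed as well. It reasoned that a high-energy zwitterion would rule out an early transition state. The forecaster concluded that all the bond changes should be partly advanced and that the transition state would be central.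

The level is B3LYP-D3(BJ)/def2-SVP in the gas phase and the energies are given in electronic energy, unless something else is named; a barrier is counted from the complex of the two partners. By bond order is meant the Wiberg bond order in the IAO basis, by charge the IAO charge. The frontier orbitals of the two molecules open the account, with the HOMO of partner A at -6.4 eV and the HOMO of partner B at -8.0 eV. The gap from the HOMO of partner A to the LUMO of partner B, 7.4 eV, is smaller than the gap from the HOMO of partner B to the LUMO of partner A, 8.1 eV. Charge moves between the molecules on the way up: partner A has given up 0.14 e of charge at the transition state, and partner B has taken up 0.14 e of charge at the transition state. The nitrogen that forms the new bond to carbon appears as N1 with a charge of 0.04 e at the reactant end of the path and N1 with a charge of 0.21 e at the transition state. The carbon that receives the hydrogen appears as C4 with a charge of -0.19 e at the reactant end of the path and C4 with a charge of -0.33 e at the transition state.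

The geometry comes next. The bond that breaks shows an O2-H2 distance of 0.97 Å at the reactant end of the path and then an O2-H2 distance of 1.18 Å at the transition state. The forecast of 1.20 Å for O2-H2 is 0.02 Å longer than the calculated value and counts as a hit. On the receiving carbon the path ends with an H2-C4 distance of 1.09 Å at the product end of the path, and the transition state has an H2-C4 distance of 1.43 Å at the transition state. The forecast of 1.45 Å for H2-C4 is 0.02 Å longer than the calculated value and counts as a hit. For the bond between nitrogen and carbon, the optimised structure has an N1-C5 distance of 1.97 Å, and the path ends with an N1-C5 distance of 1.49 Å at the product end of the path.

How far have the bonds come? The bond order of N1-C5 at the transition state, 0.40, and that of H2-C4, 0.39, are about the same. The bond that breaks stands at an O2-H2 bond order of 0.49 at the transition state, and the link between the two carbons at a C5-C4 bond order of 2.37. O2-H2 and H2-C4 are about equally far along at the transition state. Along the path the bonds change in one stage. The three forming and breaking bonds have made 42% of their change in bond order on average at the transition state, with a synchronicity of 0.98 at the transition state. The blind forecast that the transition state would be central holds: the saddle point is central.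

The energy account starts with the cost of bending each molecule into its shape at the saddle point. The electronic distortion energy of partner B at B3LYP-D3(BJ)/def2-SVP in the gas phase, 19.2 kcal/mol, is smaller than that of partner A, 26.2 kcal/mol. The two bent molecules then meet with an electronic interaction energy of -28.6 kcal/mol between the two distorted partners at the transition state at B3LYP-D3(BJ)/def2-SVP in the gas phase. The 26.2 kcal/mol of electronic energy to distort partner A, the 19.2 kcal/mol of electronic energy to distort partner B and the electronic interaction energy of -28.6 kcal/mol between them add up to the barrier of 16.8 kcal/mol in electronic energy above the separated molecules at B3LYP-D3(BJ)/def2-SVP in the gas phase. The step as a whole has a reaction energy of -11.6 kcal/mol in electronic energy between the minima at the two ends of the path at B3LYP-D3(BJ)/def2-SVP in the gas phase. The climb itself comes out as an 18.9 kcal/mol barrier in electronic energy above the complex of the two partners at B3LYP-D3(BJ)/def2-SVP in the gas phase. One caution: in a basis of this size each partner borrows the other's basis functions once the two are close, which lowers the complex and the transition state by a few kcal/mol against the separated molecules (basis-set superposition). The blind forecast of 31.0 kcal/mol for the barrier in electronic energy above the complex of the two partners at B3LYP-D3(BJ)/def2-SVP in the gas phase lies 12.1 kcal/mol over the calculated value.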